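`[CH:6]#[N+:4][CH2-:7].C/[CH:9]=[N:3]/C>>C[C@H:9]1[CH:6]=[N:4][CH2:7][N:3]1C`

`CC[C:6]#[N+:4][CH2-:7].C/[CH:9]=[N:3]/C>>CC[C:6]1=[N:4][CH2:7][N:3](C)[C@@H:9]1C`

The pair shown is made of two reactions of a single class: from left to right as drawn, a 1,3-dipolar cycloaddition of a nitrile ylide to an imine each time.

The hydrogen member and the ethyl member start from the same imine, with a methyl group on C9 and another on N3, and each joins it to a nitrile ylide that runs C6, N4, C7 and ends in a methylene at C7. On the right-hand side of each stands one molecule, a five-membered ring made of C6, N4, C7, N3 and C9. That ring holds two new bonds, C6-C9 and C7-N3. No bond is gone. C9-N3 drops to a single bond, and the carbon-nitrogen triple bond of the ylide is a double bond in the ring. The one change is the group on C6: a hydrogen in the hydrogen member, an ethyl group in the ethyl member. On the left it sits on the end carbon of the ylide, on the right on a ring carbon, and on both sides it stands directly on an atom whose bonds change.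

Right-hand side less left-hand side, taken between the separate, relaxed molecules of the two sides: that is either member's reaction energy; lower means more negative or less positive, and a lower member is named only where the two differ by more than 1.0 kcal/mol; neither the level nor the medium changes: each number is a reaction energy at B3LYP-D3(BJ)/def2-SVP in the gas phase; reactants and products keep the structures optimised at B3LYP-D3(BJ)/def2-SVP, where their harmonic frequencies are computed as well; free energy is meant at 298.15 K, with each molecule as an ideal gas at 1 atm; both reactions join two molecules into one; the entropy lost with the free motion of two molecules enters only the free energy, with a plus sign.

The hydrogen member has a reaction energy of -59.9 kcal/mol in electronic energy, the ethyl member one of -62.1 kcal/mol; the ethyl member's reaction energy is the lower of the two, by 2.2 kcal/mol.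

The reaction energies in free energy are -40.9 kcal/mol (the hydrogen member) and -42.6 kcal/mol (the ethyl member); the difference comes to 1.7 kcal/mol, and the lower value belongs to the ethyl member.

Run the ethyl member's reaction forwards and the hydrogen member's backwards, on paper: the energy of that exchange is the ethyl member's reaction energy less the hydrogen member's.

On going from electronic energy to free energy the reaction energy of the hydrogen member shifts by +19.0 kcal/mol, the one of the ethyl member by +19.5 kcal/mol; the difference was -2.2 kcal/mol and becomes -1.7 kcal/mol: a change of 0.5 kcal/mol.

For this class the count runs over 41 pairs, which draw on 41 reactions: the median shift of a reaction energy is 19.2 kcal/mol in size, the median change of a difference 0.3 kcal/mol; eight in ten differences change by 0.5 kcal/mol or less; for the 35 pairs that can be ranked in electronic energy, the ranking in free energy is the same in 32, reversed in none and too close to call in 3; that count includes this pair.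

For a pair of the class that was not counted, carry the difference in electronic energy over unchanged; eight times out of ten the difference in free energy lies within 0.5 kcal/mol of that; in 32 of the 35 ranked pairs the lower member stays the same; one reaction energy alone shifts by 19.2 kcal/mol in the median, at least double the 0.3 kcal/mol of a difference; the 0.5 kcal/mol reflects how the differences scatter, not how accurate the harmonic treatment is.

For this pair the rule is off by 0.5 kcal/mol, a miss within the 0.5 kcal/mol that covers eight pairs in ten; the ranking is the same both times: the ethyl member lies lower in electronic energy and in free energy.

How often such an estimate holds was counted on some computed cases of the class; for further cases it may hold less often.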